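`C[C:2]#[C:7]C.C[S:4][OH:5]>>C/[CH:2]=[C:7](\C)[S@@:4](C)=[O:5]`

`C[C:2]#[C:7]C.Fc1c(F)c(F)c([S:4][OH:5])c(F)c1F>>C/[CH:2]=[C:7](\C)[S@:4](c1c(F)c(F)c(F)c(F)c1F)=[O:5]`

As drawn, from left to right, either reaction is a syn addition of a sulfenic acid to an alkyne over five centres, giving the vinyl sulfoxide.

The two reactions differ at one place, the group on S4: a methyl group in the methyl member, a pentafluorophenyl group in the pentafluorophenyl member. The alkyne is the same in both, a chain of four carbons with the triple bond C2-C7 and one methyl group on each of C2 and C7. The second molecule in each member is a sulfenic acid, in which S4 carries the varied group and O5, and O5 carries H5. The pentafluorophenyl group is a six-membered carbon ring with fluorine on five of its carbons, joined to S4 through the sixth.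

The bond changes are the same in both members. The O5-H5 bond breaks, while C2-H5 and C7-S4 form. C2-C7, drawn triple in the alkyne, is drawn double in the product. The varied group stands directly on S4, one of the atoms at which a new bond forms, and its own bonds stay as drawn. Each product is a vinyl sulfoxide: S4 bears O5, the varied group and C7, and the sulfur-oxygen bond is drawn double. C7 keeps its methyl group, and C2 bears the former H5 and the other methyl group.

The energies at both levels rest on the geometries optimised at B3LYP-D3(BJ)/def2-SVP; a barrier means, for both members, the height above the separated molecules; all barriers here are electronic energies in the gas phase; which barrier is the lower is said only for gaps over 1.0 kcal/mol.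

The methyl member's barrier stands at 17.3 kcal/mol and the pentafluorophenyl member's at 20.6 kcal/mol at B3LYP/def2-SVP; between the two lies a gap of 3.3 kcal/mol, the methyl member being the lower.

The barriers at B3LYP-D3(BJ)/def2-SVP are 11.2 kcal/mol for the methyl member and 12.9 kcal/mol for the pentafluorophenyl member: the two lie 1.7 kcal/mol apart, and the methyl member has the lower barrier.

From B3LYP/def2-SVP to B3LYP-D3(BJ)/def2-SVP the methyl member's barrier moves by -6.1 kcal/mol and the pentafluorophenyl member's by -7.7 kcal/mol; with its sign, as the pentafluorophenyl member's barrier less the methyl member's, the gap reads +3.3 kcal/mol and then +1.7 kcal/mol: a move of 1.6 kcal/mol.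

With 274 pairs of 197 reactions of this class counted, a single barrier moves by a median of 6.4 kcal/mol, the gap of a pair by a median of 0.5 kcal/mol, signs left aside; eight of ten gaps stay within 1.0 kcal/mol; the order that is called at B3LYP/def2-SVP, in 125 pairs, stands at B3LYP-D3(BJ)/def2-SVP in 93, is turned round in 1 and is too close to call in 31; this pair is among those counted.

With a further pair of the class in view, the gap at B3LYP/def2-SVP stands for the gap at B3LYP-D3(BJ)/def2-SVP, give or take 1.0 kcal/mol in eight cases of ten; a barrier by itself moves by 6.4 kcal/mol in the median, at least twice as far as a gap (0.5 kcal/mol); the 1.0 kcal/mol comes from the spread of the gaps' moves and says nothing of the error of either level.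

Here the gap moves by 1.6 kcal/mol, which is beyond the allowance of 1.0 kcal/mol; the order of the two holds, with the methyl member the lower at B3LYP/def2-SVP as at B3LYP-D3(BJ)/def2-SVP.

How often such an estimate holds was counted on some computed cases of the class; for further cases it may hold less often.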